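The bond to be made in `CC1(C2CCC2)C[C:8](=[O+:3][O-:6])C1>>CC1(C2CCC2)C[C:8]2(C1)[O:3][O:6]2` is C8-O6, and nothing has to be broken outright: C8-O3 drops to a single bond. In the drawing, C8 is a member of a four-membered ring, and the ring carbon across from it bears a methyl group and a cyclobutyl group. O3 carries the formal positive charge and O6 the formal negative charge, and these two oxygens stay bonded to each other. The product is uncharged as drawn, and its new three-membered ring of one carbon and two oxygens shares C8 with the four-membered ring. As drawn, from left to right, this step is a closure of a carbonyl oxide to a dioxirane.

The saddle point and the minima on both sides were optimised at B3LYP-D3(BJ)/def2-SVP; each other level named below is a single point on those geometries. Two questions stand open. How high is the barrier for closing C8-O6 at each level? And how far does each single-point value lie from the value at the geometry's own level? What follows is electronic energy at B3LYP-D3(BJ)/def2-SVP in the gas phase, with each barrier counted from the reactant at its lowest located minimum, wherever nothing else is named. The starting figure for the ring closure is a barrier that comes to 20.3 kcal/mol above the reactant at its lowest located minimum, in electronic energy at B3LYP-D3(BJ)/def2-SVP in the gas phase. Three single points follow. The first of them gives a barrier that comes to 21.2 kcal/mol above the reactant at its lowest located minimum, in electronic energy at M06-2X/6-311+G(d,p)//B3LYP-D3(BJ)/def2-SVP in the gas phase. The second yields a barrier that comes to 20.5 kcal/mol above the reactant at its lowest located minimum, in electronic energy at PBE0-D3(BJ)/def2-TZVP//B3LYP-D3(BJ)/def2-SVP in the gas phase. The third comes out with a barrier that comes to 20.0 kcal/mol above the reactant at its lowest located minimum, in electronic energy at ωB97X-D/def2-TZVP//B3LYP-D3(BJ)/def2-SVP in the gas phase.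

Now the reaction energies, which leave the saddle point aside and compare the two ends of the step, the charged open form and the closed ring. What does each level give for them? The geometry's own level shows a reaction energy that comes to -21.3 kcal/mol between the reactant and the product, each at its lowest located minimum, in electronic energy at B3LYP-D3(BJ)/def2-SVP in the gas phase. The first single point shows a reaction energy that comes to -25.5 kcal/mol between the reactant and the product, each at its lowest located minimum, in electronic energy at M06-2X/6-311+G(d,p)//B3LYP-D3(BJ)/def2-SVP in the gas phase. The second brings a reaction energy that comes to -23.5 kcal/mol between the reactant and the product, each at its lowest located minimum, in electronic energy at PBE0-D3(BJ)/def2-TZVP//B3LYP-D3(BJ)/def2-SVP in the gas phase. The third brings a reaction energy that comes to -24.0 kcal/mol between the reactant and the product, each at its lowest located minimum, in electronic energy at ωB97X-D/def2-TZVP//B3LYP-D3(BJ)/def2-SVP in the gas phase.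

What remains is the second question, taken level by level in the order used above, with each single point set against the geometry's own level. For the first of the three, from B3LYP-D3(BJ)/def2-SVP to M06-2X/6-311+G(d,p)//B3LYP-D3(BJ)/def2-SVP the barrier, counted from the reactant at its lowest located minimum, moves by 0.9 kcal/mol: the two values count as about the same; both barriers are in electronic energy in the gas phase. For the second, from B3LYP-D3(BJ)/def2-SVP to PBE0-D3(BJ)/def2-TZVP//B3LYP-D3(BJ)/def2-SVP the barrier, counted from the reactant at its lowest located minimum, moves by 0.2 kcal/mol: the two values count as about the same; both barriers are in electronic energy in the gas phase. For the third, from B3LYP-D3(BJ)/def2-SVP to ωB97X-D/def2-TZVP//B3LYP-D3(BJ)/def2-SVP the barrier, counted from the reactant at its lowest located minimum, moves by 0.3 kcal/mol: the two values count as about the same; both barriers are in electronic energy in the gas phase.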